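Look first at what hangs on the reacting atoms of `CC(=O)c1ccc([C@H:5]2[CH:8]=[CH:7][CH2:4][O:2][S@:3]2=O)cc1`. C5 carries one hydrogen and a benzene ring, and that benzene ring has an acetyl group on the carbon para to C5. C5 is also bonded to S3 and to C8, so the benzene ring stands right beside the sulfur. S3 carries one oxygen outside the ring, drawn doubly bonded, and its other oxygen, O2, lies in the ring and links S3 to C4. C4 is a methylene carbon with two hydrogens. C8 and C7 each carry one hydrogen and share the one carbon-carbon double bond of the ring. Going round, the ring runs C5, C8, C7, C4, O2, S3, six atoms in all, and C5 and S3 are both drawn as stereocentres. The whole change as drawn is `CC(=O)c1ccc([C@H:5]2[CH:8]=[CH:7][CH2:4][O:2][S@:3]2=O)cc1>>CC(=O)c1ccc(/[CH:5]=[CH:8]/[CH:7]=[CH2:4])cc1.O=[S:3]=[O:2]`. The step drawn here, read from left to right, is a retro-hetero-Diels-Alder loss of sulfur dioxide from a sultine to a diene.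

Now take the scheme atom by atom, as I would for any ring I planned to open. Two bonds break, C5-S3 and C4-O2, and with those two cuts the ring is gone. O2-S3 rises to a double bond, and S3 leaves bearing O2 and the oxygen it held outside the ring. On the carbon side, C5-C8 rises to a double bond, C7-C4 rises to a double bond, and C8-C7 drops to a single bond. The carbon chain that remains runs C5, C8, C7, C4. The benzene ring with its acetyl group stays on C5, and C4 ends as a terminal methylene. The new double bond at C5 is drawn trans, with the benzene ring on one side and C7 on the other. Every bond that changes joins two of C5, C8, C7, C4, O2 and S3. At the saddle point these reacting atoms form a ring of six atoms, endo in shape. How far have C5-S3 and C4-O2 come at that point, and where does this step stand among its like?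

Energies are electronic, at B3LYP-D3(BJ)/def2-SVP in the gas phase, counted from the minimum at the reactant end of the path; how far a bond has come means the share made of its change in Wiberg bond order between the path's two ends. The step has a barrier of 18.1 kcal/mol and a reaction energy of +5.9 kcal/mol. At the saddle point C5-S3 measures 2.38 Å (bond order 0.34) and C4-O2 measures 1.89 Å (bond order 0.46). There the two breaking bonds have come 56% of their way on the mean; in its class, 63 steps computed alike, the median is 56% and eight of ten lie between 52% and 57%: this step lies at that median. Of these steps the half with a reaction energy of +7.4 kcal/mol or under has its saddle points at a median of 54%, the other half at 56%: in this class the bonds have come less far at the saddle points of the less uphill steps; this step is of the less uphill half. Beside two other classes computed alike, from the most downhill on, each with its median reaction energy and the median of how far the bonds have come at its saddle points: a 1,3-dipolar cycloaddition of a nitrone to an alkyne, 228 steps: -43.2 kcal/mol, 31%; a Diels-Alder reaction of a 2-pyrone with an alkene, 32 steps: -13.6 kcal/mol, 40%; this step's class, 63 steps: +7.4 kcal/mol, 56%. A next step of this step's class has 4 points to allow for around the class's median: eight of ten or more of its steps keep within that; less far the less uphill that next step is. At the more reliable ωB97M-V/def2-TZVP the median reaction energy for the Diels-Alder reaction of a 2-pyrone with an alkene would be about -21 kcal/mol in place of -13.6 kcal/mol.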